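`CC(C)[C:2](=[N:1]\C)/[CH:8]=[C:3](/C)[O:5][C:6](C)=O`

One bond to make, N1-C6, and one bond to break, O5-C6: that is all that happens at C6 in this step, and here it is as drawn: `CC(C)[C:2](=[N:1]\C)/[CH:8]=[C:3](/C)[O:5][C:6](C)=O>>CC(C)/[C:2]([N:1](C)[C:6](C)=O)=[CH:8]/[C:3](C)=[O:5]`. Look at the left side with me. Where does C6 stand? It is the carbonyl carbon of an acetyl group, and you find that group tied through O5 to C3. C3 also carries a methyl group and stands in a double bond to C8. C8 bears one hydrogen and is joined to C2, which carries an isopropyl group and stands in a double bond to N1. N1 has a methyl group as its other substituent. So you have an open chain of five atoms, N1, C2, C8, C3 and O5, with the acetyl group at the oxygen end and an imine nitrogen at the other end.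

Now the right side. Where has C6 gone? It stands on N1, which now holds three carbons: C2, C6 and its methyl carbon. That makes N1 the nitrogen of an amide. O5 is now the oxygen of a ketone at C3. Neither side holds a ring as drawn.

What has to happen along the chain? Count its double bonds. On the left you have N1-C2 and C8-C3; on the right you have C2-C8 and C3-O5. N1-C2 drops to a single bond, C2-C8 rises to a double bond, C8-C3 drops to a single bond, and C3-O5 rises to a double bond. The isopropyl group and the two methyl groups on the chain are bystanders as drawn. Left and right hold the same atoms, one molecule on each side. How high is the barrier between them?

No structure was relaxed in a solvent: each number there rests on single points at the gas-phase geometries and is set against the gas phase; energies are electronic, at B3LYP-D3(BJ)/def2-SVP, the barrier counted from the minimum at the reactant end of the path; 0.5 kcal/mol or less counts as about the same. The calculation finds a barrier of 5.7 kcal/mol in the gas phase for the passage of the acetyl group from O5 to N1. Acetonitrile lowers the barrier by 2.2 kcal/mol in the conductor-like model and lowers it by 2.2 kcal/mol in SMD. Toluene lowers the barrier by 1.1 kcal/mol in the conductor-like model and lowers it by 1.2 kcal/mol in SMD. Acetonitrile leaves the barrier 1.1 kcal/mol below where toluene leaves it, both in the conductor-like model. The charges are IAO charges. The labelled atoms are the imine nitrogen N1, the isopropyl-bearing carbon C2, the hydrogen-bearing carbon C8, the methyl-bearing carbon C3, the oxygen O5 and the acetyl carbon C6, and at them N1-C6 forms, O5-C6 breaks, C2-C8 and C3-O5 rise to double bonds, and N1-C2 and C8-C3 drop to single bonds. The labelled atoms bear about as much charge, whatever its sign, at the transition state as at the reactant end of the path. Of every 100 steps computed alike whose labelled atoms bear about as much charge, signs aside, at the transition state, acetonitrile in the conductor-like model lowers the barrier in 51, leaves it about the same in 33 and raises it in 16: this step is one of the 51 with the lower barrier; in SMD acetonitrile lowers this step's barrier.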